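Bonds first, from the scheme `COC(=O)[C:5]#[N+:4][S-:8].CC[C:7]#[C:3]C(=O)OC>>CC[c:7]1[c:5](C(=O)OC)[n:4][s:8][c:3]1C(=O)OC`: C5-C7 and S8-C3 have to be made. On the left, C5 and N4 share a triple bond, with a formal plus charge on N4 and a formal minus charge on the end atom S8, and C7 and C3 share the other triple bond. C5 carries an ester group, C3 a second one and C7 an ethyl group. On the right, C5-N4 and C7-C3 are both ring bonds of the product, and neither is a triple bond any more. The product `CCc1c(C(=O)OC)nsc1C(=O)OC` has a ring of five atoms, with nitrogen and sulfur side by side.

The step drawn here, read from left to right, is a 1,3-dipolar cycloaddition of a nitrile sulfide to an alkyne.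

What I want to know before planning anything: how high is the barrier, how much energy comes out, and how far do those numbers differ when the same structures go to other levels? The saddle point and the minima on both sides were optimised at B3LYP-D3(BJ)/def2-SVP, and each of the other levels is a single point on those optimised structures. The level is B3LYP-D3(BJ)/def2-SVP in the gas phase and the energies are given in electronic energy, unless something else is named; a barrier is counted from the separated molecules.

For the saddle point as optimised, the calculation gives a 5.4 kcal/mol barrier in electronic energy above the separated molecules at B3LYP-D3(BJ)/def2-SVP in the gas phase. Now the single points, level by level. The first of them brings a 13.7 kcal/mol barrier in electronic energy above the separated molecules at B3LYP/def2-SVP//B3LYP-D3(BJ)/def2-SVP in the gas phase. Next in line comes an 8.0 kcal/mol barrier in electronic energy above the separated molecules at PBE0-D3(BJ)/def2-TZVP//B3LYP-D3(BJ)/def2-SVP in the gas phase. The single point after that returns a 10.8 kcal/mol barrier in electronic energy above the separated molecules at M06-2X/def2-TZVP//B3LYP-D3(BJ)/def2-SVP in the gas phase. The set closes with a 9.3 kcal/mol barrier in electronic energy above the separated molecules at ωB97M-V/def2-TZVP//B3LYP-D3(BJ)/def2-SVP in the gas phase.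

And how much energy comes out once the ring is closed? The optimised structures themselves yield a reaction energy in electronic energy between the separate, relaxed molecules of the two sides at B3LYP-D3(BJ)/def2-SVP in the gas phase that comes to -88.8 kcal/mol. The first single point brings a reaction energy in electronic energy between the separate, relaxed molecules of the two sides at B3LYP/def2-SVP//B3LYP-D3(BJ)/def2-SVP in the gas phase that comes to -78.3 kcal/mol. Next in line comes a reaction energy in electronic energy between the separate, relaxed molecules of the two sides at PBE0-D3(BJ)/def2-TZVP//B3LYP-D3(BJ)/def2-SVP in the gas phase that comes to -96.5 kcal/mol. Then there is a reaction energy in electronic energy between the separate, relaxed molecules of the two sides at M06-2X/def2-TZVP//B3LYP-D3(BJ)/def2-SVP in the gas phase that comes to -89.5 kcal/mol. The set closes with a reaction energy in electronic energy between the separate, relaxed molecules of the two sides at ωB97M-V/def2-TZVP//B3LYP-D3(BJ)/def2-SVP in the gas phase that comes to -95.7 kcal/mol.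

How far does each barrier stand from the number of the optimised structures? Start with the dispersion term. At B3LYP-D3(BJ)/def2-SVP, in electronic energy, the D3(BJ) dispersion term lowers the barrier, counted from the separated molecules, by 8.3 kcal/mol. The remaining single points come in the same order as before. Taking the next in line, in electronic energy in the gas phase, the change from B3LYP-D3(BJ)/def2-SVP to PBE0-D3(BJ)/def2-TZVP//B3LYP-D3(BJ)/def2-SVP raises the barrier, counted from the separated molecules, by 2.6 kcal/mol. Then, in electronic energy in the gas phase, the change from B3LYP-D3(BJ)/def2-SVP to M06-2X/def2-TZVP//B3LYP-D3(BJ)/def2-SVP raises the barrier, counted from the separated molecules, by 5.4 kcal/mol. Finally, in electronic energy in the gas phase, the change from B3LYP-D3(BJ)/def2-SVP to ωB97M-V/def2-TZVP//B3LYP-D3(BJ)/def2-SVP raises the barrier, counted from the separated molecules, by 4.0 kcal/mol.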